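Start with the groups on the reacting atoms, as drawn: `CN(C)C(=O)[C@H:1]1[CH2:6][C:8](=O)[O:4]1>>CN(C)C(=O)[CH:1]=[CH2:6].O=[C:8]=[O:4]`. C1 bears the dimethylamide group, joined through that group's carbonyl carbon, plus one hydrogen, and it is a stereocentre. C6, its ring neighbour, is a methylene carbon. C8 is a carbonyl carbon bonded to C6 and O4. The step drawn here, read from left to right, is a loss of carbon dioxide from a beta-lactone ([2+2] cycloreversion to an alkene).

The left side is one molecule, `CN(C)C(=O)[C@H:1]1[CH2:6][C:8](=O)[O:4]1`, with a four-membered ring of three carbons and one oxygen. The right side has two molecules: `[CH2:6]=[CH:1]C(=O)N(C)C`, an alkene with the dimethylamide group on one end, and `O=[C:8]=[O:4]`, carbon dioxide. Two bonds break, C6-C8 and C1-O4. No atom pair gets a bond it lacked on the left. What is new sits in bonds already there: C6-C1 rises to a double bond, and O4-C8 rises to a double bond. On the product side C1 is an alkene carbon carrying its hydrogen and the dimethylamide group, and the stereocentre is gone. C6 is the methylene end of that alkene. C8 carries two oxygens, O4 and its old carbonyl oxygen, each by a double bond.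

The geometries come from B3LYP-D3(BJ)/def2-SVP and stay the same at both levels; reaction energies are differences between the separate, relaxed molecules of the two sides; all energies are electronic energies in the gas phase. This step's reaction energy is -12.9 kcal/mol at B3LYP/def2-SVP and -9.4 kcal/mol at B3LYP-D3(BJ)/def2-SVP: the reaction energy shifts by +3.5 kcal/mol. Among the 172 steps counted for this class, the median shift is +4.2 kcal/mol, with eight of ten between +3.4 kcal/mol and +4.8 kcal/mol; among those counted, this step lies inside that span. With a further step of this class in hand, the reaction energy at B3LYP-D3(BJ)/def2-SVP is estimated as the one at B3LYP/def2-SVP plus 4.2 kcal/mol, usually to within 0.8 kcal/mol, that span's farthest reach from its median; the margin tells how well the one level can stand in for the other in this class, not how accurate either is. For this step the rule yields -12.9 kcal/mol plus 4.2 kcal/mol, that is -8.7 kcal/mol, where B3LYP-D3(BJ)/def2-SVP gives -9.4 kcal/mol, a gap of 0.7 kcal/mol, inside the margin.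

How often such an estimate holds was counted on some computed cases of the class; for further cases it may hold less often.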